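The reactant end of the path holds one molecule, `C[n:9]1[n:1][n:5][c:4](-c2ccc(-c3cccnc3)o2)[n:6]1`. Its core is a five-membered ring of four nitrogen atoms and one carbon atom. Walking round the ring from N9, the atoms run N1, N5, C4, N6 and back to N9. N9 carries the methyl group. C4, the ring carbon, carries a furan ring through a carbon next to the furan oxygen, and the second carbon next to that oxygen bears a pyridine ring. N1, N5 and N6 carry no substituent. N6 sits between C4 and N9, while N1 and N5 are neighbours, bonded to N9 and to C4 respectively.

The step as drawn is `C[n:9]1[n:1][n:5][c:4](-c2ccc(-c3cccnc3)o2)[n:6]1>>C[N-:9][N+:6]#[C:4]c1ccc(-c2cccnc2)o1.[N:1]#[N:5]`. As drawn, from left to right, this step is a loss of dinitrogen from a 2,5-disubstituted tetrazole to a nitrile imine. One molecule goes in and two come out. Two ring bonds break, C4-N5 and N9-N1, and the drawing marks no new connection between atoms. N1 and N5 then stand apart from the rest as dinitrogen, `N#N`, with a triple bond between them. N9, N6 and C4 stay connected as an open chain in `C[N-:9][N+:6]#[C:4]c1ccc(-c2cccnc2)o1`, with the methyl group still on N9 and the furan ring still on C4. The drawing gives that chain a triple bond between C4 and N6, a formal positive charge on N6 and a formal negative charge on N9. C4 goes from three bonded neighbours to two, N9 likewise from three to two, while N6 keeps both of its neighbours. The furan and pyridine rings are drawn alike on both sides.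

Energies and bond orders now enter. What follows is electronic energy at B3LYP-D3(BJ)/def2-SVP in the gas phase wherever nothing else is named, with each barrier counted from the minimum at the reactant end of the path. By bond order is meant the Wiberg bond order in the IAO basis, by charge the IAO charge.

The atoms to look at are the pairs that the drawing separates, C4 with N5 and N9 with N1. 1% into the stretch of the path in which the bonds change, the electronic energy at B3LYP-D3(BJ)/def2-SVP in the gas phase stands at 8.6 kcal/mol above the minimum at the reactant end of the path; C4-N5 is 1.38 Å long (bond order 1.26), N9-N1 is 1.42 Å long (1.19).

Where along the path does the transition state lie? The transition state lies at 54% of the stretch of the path in which the bonds change. How high does that saddle point stand? The calculation places it at a 43.7 kcal/mol barrier in electronic energy above the minimum at the reactant end of the path at B3LYP-D3(BJ)/def2-SVP in the gas phase. Next to that number stands a 51.7 kcal/mol barrier in electronic energy above the minimum at the reactant end of the path at ωB97M-V/def2-TZVP//B3LYP-D3(BJ)/def2-SVP in the gas phase. How far have the two breaking bonds changed at that point? The two breaking bonds have made 67% of their change in bond order at the transition state, on average: by that measure (under 40% early, over 60% late) it is late; where it lies on the way, in per cent of the stretch, is another measure.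

Beyond the transition state, C4 and N5, and also N9 and N1, are the pairs to read again. 76% into the stretch of the path in which the bonds change, the electronic energy at B3LYP-D3(BJ)/def2-SVP in the gas phase stands at 37.6 kcal/mol above the minimum at the reactant end of the path; C4-N5 is 2.14 Å long (bond order 0.20), N9-N1 is 2.31 Å long (0.16). The point at 76% of that stretch is not the path's end: its energy stands 15.9 kcal/mol above the minimum at the product end of the path. The step carries a reaction energy of 21.7 kcal/mol in electronic energy between the minima at the two ends of the path at B3LYP-D3(BJ)/def2-SVP in the gas phase.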